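`C1CC1[CH2:8][OH:3].C[C:1](C(F)(F)F)=[O:4]>>C1CC1[CH:8]=[O:3].C[C@H:1](C(F)(F)F)[OH:4]`

`COC(OC)[CH2:8][OH:3].C[C:1](C(F)(F)F)=[O:4]>>COC(OC)[CH:8]=[O:3].C[C@H:1](C(F)(F)F)[OH:4]`

Taken from left to right as drawn, the one reaction is an uncatalysed transfer of two hydrogens from an alcohol to a carbonyl group and so is the other.

The single change between the two structures is one group: a three-membered carbon ring in the cyclopropyl member, and a carbon bearing two methoxy groups in the dimethoxymethyl member. The left-hand side of each reaction holds two molecules. One is a primary alcohol, with the hydroxyl group O3-H3 and the hydrogen H8 on C8. The other is a ketone, whose carbonyl carbon C1 carries a methyl group and a trifluoromethyl group and is double-bonded to O4. The right-hand side holds an aldehyde, with C8 double-bonded to O3, and a secondary alcohol, with the former H8 on C1 and the former H3 on O4. In both reactions, H8-C1 and H3-O4 are the new bonds, while H8-C8 and O3-H3 are lost. C8-O3 rises to a double bond, and C1-O4 drops to a single bond. C1 is drawn on the right-hand side as a stereocentre. The changed group is bonded directly to C8 on both sides, an atom whose bonds change: it stands on the carbinol carbon of the alcohol and on the carbonyl carbon of the aldehyde. In the dimethoxymethyl member, one carbon separates the two methoxy oxygens from C8. The ketone and the secondary alcohol do not carry the changed group.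

What is compared throughout is the reaction energy at B3LYP-D3(BJ)/def2-SVP in the gas phase; both reaction energies are defined alike: the difference between the separate, relaxed molecules of the two sides, with the left-hand side subtracted; structures are not part of the comparison: reactants and products are those of B3LYP-D3(BJ)/def2-SVP, and so are the harmonic frequencies; which member has the lower, that is the more negative, reaction energy is said only for differences above 1.0 kcal/mol; each free energy is that of ideal gases at 1 atm and 298.15 K.

In electronic energy, -8.5 kcal/mol is computed as the reaction energy of the cyclopropyl member, 0.8 kcal/mol as that of the dimethoxymethyl member: the cyclopropyl member is lower in reaction energy by 9.3 kcal/mol.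

In free energy the reaction energy of the cyclopropyl member is -7.5 kcal/mol and that of the dimethoxymethyl member 0.9 kcal/mol, so that the cyclopropyl member lies 8.4 kcal/mol lower.

On paper, the dimethoxymethyl member's reaction forwards and the cyclopropyl member's backwards add up to an exchange, whose energy is the dimethoxymethyl member's reaction energy less the cyclopropyl member's.

Between electronic energy and free energy the shifts in reaction energy are +1.0 kcal/mol for the cyclopropyl member, +0.1 kcal/mol for the dimethoxymethyl member; that takes the difference from +9.3 kcal/mol to +8.4 kcal/mol: a change of 0.9 kcal/mol.

From 215 reactions of this class 242 pairs were formed and counted: the median sizes are 0.9 kcal/mol for the shift of a reaction energy and 0.4 kcal/mol for the change of a difference; in eight pairs out of ten the change stays at 0.9 kcal/mol or less; 153 pairs can be ranked in electronic energy, and in free energy the ranking is unchanged in 142, reversed in none and lost, as too close, in 11; that count includes this pair.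

In the case of one more pair from this class, estimate the difference in free energy by the one in electronic energy; eight times out of ten the two lie within 0.9 kcal/mol; the ranking is kept in 142 of 153 ranked pairs; single reaction energies are shifted at least twice as much, 0.9 kcal/mol against 0.4 kcal/mol in the median; the accuracy of the harmonic treatment is not what these counts test.

This pair: a change of 0.9 kcal/mol in the difference, within the 0.9 kcal/mol that covers eight pairs in ten; in electronic energy as in free energy, the lower reaction energy belongs to the cyclopropyl member.

How often such an estimate holds was counted on some computed cases of the class; for further cases it may hold less often.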